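Notes to self on the propene plus hydroxyallene step. What the forecaster could see: the two drawn reactants, `C[CH:1]=[CH2:6]` and `C=[C:8]=[C:9](O)[CH2:3]O`, the single product `C=[C:8](/[C:9](O)=[CH:3]\O)[CH:1](C)[CH3:6]`, the list of changing bonds, and the method to be used. What it did not see: any geometry, any energy, any bond order of the saddle point.

Reading the drawings myself. In the reactants C1 and C6 share the double bond of propene, and C1 carries the methyl group. In the other molecule C8 is the middle carbon of the cumulated pair of double bonds, C9 carries a hydroxyl group, and C3 carries the second hydroxyl group and H3. In the product C1-C8 is a new bond, C6-H3 is a new bond, and C3-H3 is lost. C9-C3 rises to a double bond, C9-C8 drops to a single bond, and C1-C6 drops to a single bond. C1, C6, H3, C3, C9 and C8 make a ring of six atoms at the transition state.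

Now the forecast. The forecaster pictured one cyclic transition state, and it expected the hydrogen to sit roughly in the middle between C3 and C6. It reasoned that the hydroxyl group on C3 should weaken the bond to H3. It thought the hydroxyl group on C9 would help the attack from C8. Against that, the forecaster judged propene to be a poor partner for taking up the hydrogen, since its double bond was thought to have no group that pulls electrons away. It also thought the cumulated double bonds should take something off the barrier. Weighing these, the forecaster expected a thermally demanding step between two unactivated partners. For the lengths it expected C3-H3 to be stretched beyond its normal value, and it expected C6-H3 to be somewhat longer than that. For the position of the transition state its guess was central.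

Next the geometry of the saddle point. The calculation gives C6-H3 at 1.59 Å and C1-C8 at 2.02 Å and C3-H3 at 1.25 Å at the transition state. That puts the hydrogen nearer to C3 than the roughly midway position the forecaster expected. A word on terms for what comes next: by bond order is meant the Wiberg bond order in the IAO basis, by charge the IAO charge, at B3LYP-D3(BJ)/def2-SVP on the data set's geometries. Around the ring the calculation gives C3-H3 with a bond order of 0.61 at the transition state and C6-H3 with a bond order of 0.31. For the carbon-carbon bond it gives C1-C8 with a bond order of 0.48. The three bonds that only change their order appear as C9-C3 with a bond order of 1.20, C9-C8 with a bond order of 1.36 and C1-C6 with a bond order of 1.42. On how far each has changed: C6-H3 has made 32% of its change in bond order, and C3-H3 has made 35% of its change in bond order. For the remaining one, C1-C8 has made 49% of its change in bond order. As an overall figure, on average the three forming and breaking bonds stand at 39% of their change in bond order. The calculation also gives a synchronicity of 0.87 at the transition state. For the charges I only note a charge of 0.13 e on H3 at the transition state and a charge of -0.39 e on C6.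

Then the energies, with the convention written down once: barriers are counted from the separate reactants, each as the data set optimised it on its own; unless something else is named they are given in electronic energy, in the gas phase, at B3LYP-D3/TZVP. The RGD1 data set gives the energies, at B3LYP-D3/TZVP; ours, on the set's geometries, are the bond orders and charges, at B3LYP-D3(BJ)/def2-SVP; the set assigned the saddle point to this reaction with a trained classifier, and it reports no path followed from it at a DFT level. For the forward direction the calculation gives a barrier of 32.1 kcal/mol in electronic energy at B3LYP-D3/TZVP in the gas phase (above the separate reactants, each as the data set optimised it on its own). Between the two sides it gives a reaction energy of -32.5 kcal/mol in electronic energy at B3LYP-D3/TZVP in the gas phase (between the molecules of the two sides, each as the data set optimised it on its own). For the way back it gives a reverse barrier in electronic energy at B3LYP-D3/TZVP in the gas phase (above the product as the data set optimised it on its own) that comes to 64.7 kcal/mol.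

Finally the verdicts, item by item. On the barrier: the blind forecast of 32.0 kcal/mol for the barrier in electronic energy at B3LYP-D3/TZVP in the gas phase (above the separate reactants, each as the data set optimised it on its own) lies 0.1 kcal/mol under the calculated value and counts as a hit. On the bond to the carbon that takes up the hydrogen: the blind forecast of 1.45 Å for C6-H3 at the transition state is 0.14 Å shorter than the calculated value and counts as a hit. On the bond to the carbon that gives it up: the forecast of 1.35 Å for C3-H3 is 0.10 Å longer than the calculated value and counts as a hit. On the position of the saddle point: the blind forecast that the transition state would be central does not hold: this is an early transition state.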